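`COC(OC)[S@@+:7]([CH2-:2])[C:8](C)(C)[CH3:1]`

Start with the sulfur atom S7 of the reactant: it bears a formal positive charge and three carbon groups, namely a dimethoxymethyl group, a tert-butyl group joined through C8, and a methylene carbon, C2, with a formal negative charge. You can read all of this in the step as drawn: `COC(OC)[S@@+:7]([CH2-:2])[C:8](C)(C)[CH3:1]>>COC(OC)[S:7][CH3:2].C[C:8](C)=[CH2:1]`. As drawn, from left to right, this step is an alpha',beta elimination of a free sulfonium ylide over five centres, the ylide carbon taking the beta hydrogen, giving an alkene and a sulfide. What stands on the left? One molecule, the ylide, with opposite formal charges on the neighbours S7 and C2. C8 carries two methyl groups and a third one, C1, and H1 is one of the three hydrogens on C1. What stands on the right? Two molecules. One is the sulfide `COC(OC)[S:7][CH3:2]`, where S7 carries the dimethoxymethyl group and a methyl group made up of C2 with the former H1, and both S7 and C2 are formally neutral. The other is the alkene `[CH2:1]=[C:8](C)C`, where C1 is a methylene end and C8 bears two methyl groups. Which bond is new? H1-C2 forms, as H1 passes from C1 to C2. Which bonds are gone? H1-C1 breaks, and C8-S7 breaks. C1-C8 rises to a double bond. A reaction energy is the difference between the separate, relaxed molecules of the two sides; the energies are electronic, in the gas phase; one set of geometries, optimised at B3LYP-D3(BJ)/def2-SVP, serves both levels. The reaction energy of this step is -32.8 kcal/mol at B3LYP-D3(BJ)/def2-SVP, -32.6 kcal/mol at B3LYP-D3(BJ)/def2-TZVP, a shift of +0.2 kcal/mol. In this class, with 62 steps counted, shifts run from +0.6 kcal/mol to +2.6 kcal/mol in eight cases of ten, with a median of +1.6 kcal/mol; this step, one of those counted, lies under that span. For a further step in this class, add 1.6 kcal/mol to the value at B3LYP-D3(BJ)/def2-SVP, and the result estimates that step's reaction energy at B3LYP-D3(BJ)/def2-TZVP, with a margin of 1.0 kcal/mol, as far as that span reaches from the median; it is the shift's spread that the margin measures: how near either level comes to the true value is another matter; a margin of more than half the median (1.0 kcal/mol on 1.6 kcal/mol) leaves the sign of the shift settled in eight cases of ten and its size open between +0.6 kcal/mol and +2.6 kcal/mol: what carries over is which way, not how far. Applied to this step, the rule turns -32.8 kcal/mol into -31.2 kcal/mol (plus 1.6 kcal/mol); the calculation at B3LYP-D3(BJ)/def2-TZVP has -32.6 kcal/mol, a gap of 1.4 kcal/mol, outside the margin; the rule aside, only 0.2 kcal/mol separates the value at B3LYP-D3(BJ)/def2-SVP from the value at B3LYP-D3(BJ)/def2-TZVP: the estimate lies further off than that.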